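`C[C@@H:9]1[CH2:2][C:3](CC#N)=[N:1]1>>C/[CH:9]=[N:1]/[C:3](CC#N)=[CH2:2]`

`C[C@@H:9]1[CH2:2][C:3](C(=O)C(F)(F)F)=[N:1]1>>C/[CH:9]=[N:1]/[C:3](C(=O)C(F)(F)F)=[CH2:2]`

Taken from left to right as drawn, each of the two reactions is a four-electron ring opening of a 1-azetine.

The single change between the two structures is the group on C3. In the cyanomethyl member a methylene carbon is bonded to C3 and carries the cyano group; in the trifluoroacetyl member a carbonyl carbon is bonded to C3 and carries the trifluoromethyl group. On the left-hand side of each reaction stands a four-membered ring with one carbon-nitrogen double bond in it. On the right-hand side stands an open chain with no ring, and it has two double bonds, one carbon-nitrogen and one carbon-carbon, with the nitrogen between them. In both members C2-C9 breaks. C2-C3 rises to a double bond. N1-C9 rises to a double bond. C3-N1 drops to a single bond. On each side the changed group sits directly on C3, an atom whose bonds change, and C3 is bonded to both N1 and C2.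

Lower means further towards the negative; at 1.0 kcal/mol or less apart, two reaction energies are too close to call; either member's reaction energy is a difference between the reactant and the product, each at its lowest located minimum: right-hand side less left-hand side; the four reaction energies are computed at B3LYP-D3(BJ)/def2-SVP for the gas phase; reactants and products keep the structures optimised at B3LYP-D3(BJ)/def2-SVP, where their harmonic frequencies are computed as well; zero-point correction means adding, for each molecule, the energy that its harmonic vibrations keep at absolute zero.

In electronic energy the reaction energy of the cyanomethyl member is -7.5 kcal/mol and that of the trifluoroacetyl member -9.7 kcal/mol: the trifluoroacetyl member is lower in reaction energy by 2.2 kcal/mol.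

The cyanomethyl member has a reaction energy of -8.6 kcal/mol in the zero-point-corrected energy, the trifluoroacetyl member one of -10.8 kcal/mol; the difference comes to 2.2 kcal/mol, and the lower value belongs to the trifluoroacetyl member.

The difference, the trifluoroacetyl member's reaction energy less the cyanomethyl member's, is what a formal exchange would cost or give: the trifluoroacetyl member's reaction forwards together with the cyanomethyl member's backwards.

From electronic energy to the zero-point-corrected energy, -1.1 kcal/mol is the shift of the cyanomethyl member's reaction energy and -1.1 kcal/mol that of the trifluoroacetyl member's: the difference stays at -2.2 kcal/mol, the same to the tenth.

The count for this class covers 313 pairs built from 264 reactions: the median shift of a reaction energy is 0.9 kcal/mol in size, the median change of a difference 0.2 kcal/mol; eight in ten differences change by 0.3 kcal/mol or less; 232 pairs can be ranked in electronic energy, and in the zero-point-corrected energy the ranking is unchanged in 228, reversed in none and lost, as too close, in 4; the pairs counted for the class include this pair.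

If a pair is a new one of this class, take the difference as it stands in electronic energy and use that value in the zero-point-corrected energy: eight pairs out of ten stay within 0.3 kcal/mol; in 228 of the 232 ranked pairs the lower member stays the same; one reaction energy alone shifts by 0.9 kcal/mol in the median, at least double the 0.2 kcal/mol of a difference; what is measured is the change of the kind of energy, not the error of the harmonic treatment.

In this pair the difference is the same to the tenth at both settings, within the rule's 0.3 kcal/mol; the ranking is the same both times: the trifluoroacetyl member lies lower in electronic energy and in the zero-point-corrected energy.

How often such an estimate holds was counted on some computed cases of the class; for further cases it may hold less often.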